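`[CH:3]#[N+:8][O-:9].C[C:5](C)=[CH2:2]`

The bonds of this cycloaddition change within a ring of five atoms: C3, N8 and O9 of `[CH:3]#[N+:8][O-:9]`, and C2 and C5 of `C[C:5](C)=[CH2:2]`. C3 is the carbon end of the first partner and bears one hydrogen; O9 is its oxygen end and carries the formal negative charge, with the formal positive charge on N8 between them. In the alkene, C2 is the methylene end and C5 bears the two methyl groups. The product `C[C:5]1(C)[O:9][N:8]=[CH:3][CH2:2]1` is a five-membered heterocycle in which the oxygen atom is bonded to the carbon atom that holds both methyl groups, and the methylene carbon atom is bonded to the carbon atom that holds one hydrogen.

Read off the drawn structures, two bonds form. C3-C2 forms as a carbon-carbon bond, and O9-C5 forms as a carbon-oxygen bond. The triple bond C3-N8 drops to a double bond, and the double bond C2-C5 drops to a single bond. The whole transformation is `[CH:3]#[N+:8][O-:9].C[C:5](C)=[CH2:2]>>C[C:5]1(C)[O:9][N:8]=[CH:3][CH2:2]1`.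

Three questions are open once the structures are laid out. Where on the path does the transition state lie? How high is the barrier? And where do the two forming bonds stand at chosen points of the path, in length and in bond order?

Two conventions are needed for what comes next. On the bonding side, the bond orders are of Wiberg's kind, in the IAO basis. On the energy side, what follows is electronic energy at B3LYP-D3(BJ)/def2-SVP in the gas phase wherever nothing else is named, with each barrier counted from the complex of the two partners.

As to the shape of the path, along the path the bonds change in one stage. The place of the saddle point within it is the next matter: the transition state lies at 26% of the stretch of the path in which the bonds change, and judged by how far the bond changes have come, the transition state is early.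

A point close to the top is worth inspecting for the separations of C3 from C2 and of O9 from C5. In the calculation, at 25% of the stretch of the path in which the bonds change the electronic energy at B3LYP-D3(BJ)/def2-SVP in the gas phase is 14.2 kcal/mol above the complex of the two partners, with C3-C2 at 2.23 Å (bond order 0.28), O9-C5 at 2.49 Å (0.16).

The height of the top itself is a barrier in electronic energy above the complex of the two partners at B3LYP-D3(BJ)/def2-SVP in the gas phase that comes to 14.3 kcal/mol. Single-point energies on the same geometries yield a barrier in electronic energy above the complex of the two partners at ωB97M-V/def2-TZVP//B3LYP-D3(BJ)/def2-SVP in the gas phase that comes to 17.5 kcal/mol.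

How far along must one go to find each forming bond at the midpoint of its change? For the carbon-carbon bond, C3-C2 reaches half of its change at 38% of the stretch of the path in which the bonds change. For the carbon-oxygen bond, O9-C5 reaches half of its change at 55% of that stretch.

What remains is the product end of the stretch, where the same two distances and bond orders can be read beside the energy of the closed ring. There, at 100% of the stretch of the path in which the bonds change the electronic energy at B3LYP-D3(BJ)/def2-SVP in the gas phase is 35.1 kcal/mol below the complex of the two partners, with C3-C2 at 1.52 Å (bond order 1.00), O9-C5 at 1.63 Å (0.81).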